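How far does the barrier of this step move between two kinds of calculation, and what should I allow for on the next step of its class?

Read the drawing from the left, with an eye on the groups around the reacting atoms: `C/[N:6]=[C:5](\C)[O:9][C:2](=O)c1c(F)c(F)c(F)c(F)c1F>>C[N:6]([C:5](C)=[O:9])[C:2](=O)c1c(F)c(F)c(F)c(F)c1F`. As drawn, from left to right, this step is a Mumm rearrangement. The step has one molecule on each side, and both hold the same atoms. Take the reactant along its chain. N6 carries a methyl group and is joined by a double bond to C5. C5 carries a methyl group of its own, and its remaining bond runs to O9. O9 links C5 to C2. C2 is a carbonyl carbon: it has a double bond to its own oxygen, and its remaining bond goes to a six-membered benzene ring. That ring bears five fluorine atoms, one on each ring carbon except the carbon joined to C2, and two of them stand on the ring carbons right beside that carbon. The reacting atoms therefore form the chain C2, O9, C5, N6, with O9 and C5 in the middle and with N6 and C2 at its two ends.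

Now compare the two sides. The carbonyl carbon C2 changes its partner: N6-C2 forms and O9-C2 breaks, in the same step. Between the remaining atoms of the chain, C5-O9 rises to a double bond and C5-N6 drops to a single bond. The product is an imide: N6 bears the methyl group and two carbonyl carbons, C5 and C2.

Counted from the reactant at its lowest located minimum: electronic energies, gas phase, geometries from B3LYP-D3(BJ)/def2-SVP throughout. +0.9 kcal/mol: by so much this step's barrier moves from B3LYP/def2-SVP, 17.4 kcal/mol, to B3LYP-D3(BJ)/def2-SVP, 18.3 kcal/mol. The class's own record, 52 steps computed alike: a median move of -0.9 kcal/mol, eight of ten from -1.8 kcal/mol to +0.3 kcal/mol: this step lies over the upper end of that span. Add the class's median to a barrier at B3LYP/def2-SVP: in eight of ten or more of these steps the sum lay within 1.2 kcal/mol of the barrier at B3LYP-D3(BJ)/def2-SVP; on a next step of the class allow for as much. On this step itself 17.4 kcal/mol with the median added gives 16.5 kcal/mol, 1.8 kcal/mol from the 18.3 kcal/mol at B3LYP-D3(BJ)/def2-SVP: outside that allowance; without the median added the miss is 0.9 kcal/mol; this step is one of the 52 steps counted.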